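What does this sulfide become, and which bonds change between which atoms?

Start with the groups at the reacting atoms in `CN(C)[C:6]([S:7][CH2:2][CH:4]=[CH2:1])=[CH2:9]>>CN(C)[C:6](=[S:7])[CH2:9][CH2:1][CH:4]=[CH2:2]`: a dimethylamino group sits on C6, which also carries S7 and a double bond to C9, a methylene end. As drawn, from left to right, this step is a Claisen-type [3,3]-sigmatropic rearrangement of an allyl vinyl or allyl aryl ether, sulfide or amine. S7 is also bonded to C2, a methylene carbon, and C2 is bonded to C4, which bears one hydrogen and is double-bonded to C1, a methylene end. The new bond C9-C1 forms between two methylene ends, and S7-C2 breaks. C6-S7 rises to a double bond, C2-C4 rises to a double bond, C9-C6 drops to a single bond, and C4-C1 drops to a single bond. The product has a carbon-sulfur double bond on C6, which keeps its dimethylamino group, and a chain running from C6 through C9 and C1 to C4, with C2 as its methylene end.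

One level serves throughout, B3LYP-D3(BJ)/def2-SVP, and the energies are electronic; a solvent model enters by single points alone, on the geometries optimised in the gas phase; as its zero a barrier has the reactant at its lowest located minimum. This step has a barrier of 17.4 kcal/mol in the gas phase and one of 17.1 kcal/mol in a conductor-like polarizable continuum model of toluene, and the shift is -0.3 kcal/mol. Across the 2,229 steps counted in this class, this change of medium moves the barrier by -0.6 kcal/mol in the median; -1.1 kcal/mol to -0.1 kcal/mol covers eight of ten steps; this step belongs to those counted and lies within that span. If a further step of this class is in question, to get the barrier in the conductor-like model of toluene, take 0.6 kcal/mol off the one in the gas phase; the margin on that is 0.5 kcal/mol, the farthest that the span runs from its median; the margin takes up the spread of the shift: how near a continuum model comes to a real solvent is another matter; with 0.5 kcal/mol of margin on 0.6 kcal/mol, eight cases of ten share the sign of the shift, while its size runs from -1.1 kcal/mol to -0.1 kcal/mol. Carried out on this step, the rule gives 17.4 kcal/mol less 0.6 kcal/mol, that is 16.8 kcal/mol; in the conductor-like model of toluene the calculation finds 17.1 kcal/mol, and that leaves 0.3 kcal/mol, inside the margin; the barrier in the gas phase, left as it is, lies just as far from the value computed in the conductor-like model of toluene, 0.3 kcal/mol.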